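Start with what the forecaster had on its desk: the two structures, the bonds that change, the level of theory and the medium. It had no number from the calculation, so no energy, no length and no charge. You get the same view, and here it is: `Cl[C:10]([CH:1]=[C:9]=[O:7])=[O:6].Fc1cccc([CH:2]=[O:5])c1>>Fc1cccc([C@@H:2]2[O:6][C:10](Cl)=[CH:1][C:9](=[O:7])[O:5]2)c1`. As drawn, from left to right, this step is a [4+2] cycloaddition of an alpha-oxoketene with a carbonyl compound to a 1,3-dioxin-4-one. Partner A is `[O:7]=[C:9]=[CH:1][C:10](=[O:6])Cl`, which bears C1, O6, O7, C9 and C10, and partner B is `[O:5]=[CH:2]c1cccc(F)c1`, which bears C2 and O5.

Read the structures slowly with me. In partner A, C10 carries the chlorine and a double bond to O6, and it is joined through C1 to C9, the central carbon of the ketene, which also bears O7. Partner B is an aldehyde: C2 is double-bonded to O5 and attached to a benzene ring that carries fluorine. What has to happen? Two bonds form, O6-C2 and C9-O5. The product, as drawn, holds a six-membered ring with two oxygens in it. On the way there, C10-C1 rises to a double bond. O6-C10 drops to a single bond, and so do C1-C9 and C2-O5.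

Now, with only that in front of you, which of the two new bonds would you back? The forecaster reasoned that C9 would be strongly electrophilic, with the neighbouring chloroformyl group pulling electron density away. The forecaster expected the lone pair on O5 to start adding to C9 well before the ring shut. The forecaster thought C2 would be a modest electrophile and O6 only a weak nucleophile, so O6-C2 should trail. The forecaster pictured a transition state with C9-O5 fairly advanced and O6-C2 still long. And the barrier? The forecaster reasoned that so activated a ketene should help two neutral closed-shell partners over it. The forecaster concluded that the average of the two forming bonds would put the transition state in a central position.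

Now you can set all of this beside the calculation. How high is the climb? What follows is electronic energy at ωB97M-V/def2-TZVP on geometries from B3LYP-D3(BJ)/def2-SVP in the gas phase wherever nothing else is named, with each barrier counted from the separated molecules. The saddle point on this path has a single imaginary frequency of 161i cm-1. The calculation gives a 4.7 kcal/mol barrier in electronic energy above the separated molecules at ωB97M-V/def2-TZVP//B3LYP-D3(BJ)/def2-SVP in the gas phase. The blind forecast of 14.0 kcal/mol for the barrier in electronic energy above the separated molecules at ωB97M-V/def2-TZVP//B3LYP-D3(BJ)/def2-SVP in the gas phase was 9.3 kcal/mol too high. Over the whole step, the computed result is a reaction energy of -18.1 kcal/mol in electronic energy between the separate, relaxed molecules of the two sides at ωB97M-V/def2-TZVP//B3LYP-D3(BJ)/def2-SVP in the gas phase.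

What about the geometry? Take the bond between the acyl oxygen and the aldehyde carbon. The optimised structure has O6-C2 at 2.24 Å at the transition state. The forecast of 2.25 Å for O6-C2 was 0.01 Å too long, which counts as a hit. Now take the bond between the ketene carbon and the aldehyde oxygen, which shows C9-O5 at 1.75 Å. The forecast of 1.85 Å for C9-O5 was 0.10 Å too long, which counts as a hit. For scale, the path ends with O6-C2 at 1.44 Å at the product end of the path and C9-O5 at 1.39 Å.

What of the frontier orbitals of the pair? The gap from the HOMO of partner A to the LUMO of partner B at B3LYP-D3(BJ)/def2-SVP, 5.8 eV, is larger than the gap from the HOMO of partner B to the LUMO of partner A at B3LYP-D3(BJ)/def2-SVP, 4.9 eV. One definition comes in here, for all that remains: the bond orders are of Wiberg's kind, in the IAO basis and the charges are IAO charges, at B3LYP-D3(BJ)/def2-SVP. Look at the two molecules as wholes: partner A has taken up 0.25 e of charge at the transition state, and partner B has given up 0.25 e of charge at the transition state.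

What does the motion across the saddle look like? Of the stretching of the two forming bonds in the imaginary mode, C9-O5 makes up 68%.

Finally, how far have the two new bonds come? The saddle point has O6-C2 with a bond order of 0.14 at the transition state and C9-O5 with a bond order of 0.45. O6-C2 has covered 15% of the way to its product bond order, and C9-O5 has covered 47% of the way to its product bond order. The two forming bonds have made 31% of their change in bond order on average. The blind forecast that the transition state would be central does not hold: the transition state is early.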